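`CN(C)C(=O)[N-:7]/[N+:1](C)=[N:8]/C.FC(F)(F)[C:9]#[CH:5]`

Which bonds have to be made and broken between N8, C5, N7 and C9 in `CN(C)C(=O)[N-:7]/[N+:1](C)=[N:8]/C.FC(F)(F)[C:9]#[CH:5]>>CN(C)C(=O)[N:7]1[N:1](C)[N:8](C)[CH:5]=[C:9]1C(F)(F)F`?

The step drawn here, read from left to right, is a 1,3-dipolar cycloaddition of an azimine to an alkyne.

N8-C5 forms and N7-C9 forms; these are the two new bonds of the step, and no bond is drawn as breaking. Two multiple bonds also change in the drawing: N8-N1 drops to a single bond, and the triple bond C5-C9 of the alkyne becomes a double bond.

What does the azimine bring to these bonds? Its three nitrogens form a chain that runs N7, N1, N8. N7 stands at one end of the chain, has a formal negative charge and bears a carbonyl group, which in turn carries a dimethylamino group. N1 stands in the centre, has a formal positive charge and bears a methyl group. N8 stands at the other end and also bears a methyl group.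

What does the alkyne bring? C5 carries a hydrogen, and C9 carries a trifluoromethyl group.

Which end of the alkyne meets which end of the azimine? As drawn, N8 with its methyl group bonds to C5, the alkyne carbon that carries the hydrogen, and N7 with its carbonyl group bonds to C9, the alkyne carbon that carries the trifluoromethyl group.

What kind of molecule results? The product is a five-membered ring of three adjacent nitrogens and two carbons, and the formal charges on N7 and N1 are gone.

The barriers told here are electronic energies, all at B3LYP-D3(BJ)/def2-SVP; every structure stays as optimised in the gas phase; a solvent model changes the energy alone; as its zero a barrier has the separated molecules. This step's barrier stands at 4.4 kcal/mol in the gas phase and at 6.3 kcal/mol in a conductor-like polarizable continuum model of toluene: the change of medium shifts the barrier by +1.9 kcal/mol. In the class as counted, 406 steps, a median shift of +2.0 kcal/mol is found, and a span of +0.8 kcal/mol to +3.3 kcal/mol for eight of ten; this step belongs to those counted and lies within that span. For a further step that belongs to this class, the class's rule gives that step's barrier in the conductor-like model of toluene as the one in the gas phase plus 2.0 kcal/mol, plus or minus 1.3 kcal/mol, the span's greatest distance from the median; the margin is as wide as the shift scatters in the class and says nothing of a model's accuracy; more than half of the median shift is margin here (1.3 kcal/mol of 2.0 kcal/mol): the direction carries to a further step, the size much less so. On the present step 4.4 kcal/mol plus 2.0 kcal/mol comes out at 6.4 kcal/mol, while the conductor-like model of toluene gives 6.3 kcal/mol, a distance of 0.1 kcal/mol, inside the margin; the barrier in the gas phase, left as it is, lies 1.9 kcal/mol from the value computed in the conductor-like model of toluene. B3LYP-D3(BJ)/def2-SVP puts this step's gas-phase barrier too low: on the same geometries ωB97M-V/def2-TZVP gives 11.6 kcal/mol.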